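How high is the barrier when one aromatic ring has to swing past its neighbour, and how much does that height change from one molecule to the next? I start on paper, with molecule A, `O=C(N[C@@H]1CC[CH2:1][c:4]2c1c[n:3][n:7]2-[c:9]1[cH:2]ccc[c:8]1[F:6])c1ccc(-n2ccnc2)cc1`, and then molecule B, `O=C(O)COc1c[cH:12][c:14]2c(o[n:11][c:13]2-[c:15]2[c:10](F)ccc[cH:16]2)c1Cl`. The source of the geometries and energies is OrbMol v2 (a neural network potential). My job in these notes is to read each drawing first and only then turn to the numbers. The step, each time, is the passage of two linked aromatic rings through a common plane. What is alike at the moving part: each drawing has a fluorophenyl ring attached to the azole half of a fused bicycle, and the axis joins that azole to a phenyl carbon. What differs: the azole in molecule A is a pyrazole, with its axis starting at a ring nitrogen, N7, whereas the azole in molecule B is an isoxazole, with its axis starting at a ring carbon, C13. The fused partner differs too, a saturated carbocycle in molecule A and a benzene ring in molecule B.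

Now the flanking atoms, which are where I look first on a biaryl. Of the four atoms beside the axis of molecule A, C4 belongs to a fused ring, N3 is bare, C8 bears a fluorine and C2 bears a hydrogen. Around C13-C15 of molecule B, N11 is bare, C14 belongs to a fused ring, C16 bears a hydrogen and C10 bears a fluorine. The hydrogens to watch on the fused side differ as well: H1 sits on a saturated ring carbon bonded to C4, whereas H12 sits on an aromatic carbon bonded to C14. Going through the plane brings C4 of molecule A past C2 and N3 past C8. In the flat form of molecule B C14 lines up with C16, and N11 with C10. Tracing these pairings on paper gives the contacts to check at the saddle. The molecules differ in more than the groups beside the axis. Molecule A carries an amide on its saturated ring, leading to a phenyl ring with an imidazole, and molecule B carries an oxyacetic acid arm and a chlorine on its benzene ring.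

With the drawings read, on to the calculation. Barriers start from the starting form, as gas-phase electronic energy. The ledger opens with a climb of 9.0 kcal/mol to the saddle point for molecule A. Each barrier comes from one starting conformer only. It also lists 7.7 kcal/mol for the reverse step of molecule A. The end of molecule A lies 1.3 kcal/mol above the start. Next comes the geometry along the path. At the saddle point the angle between the two ring planes of molecule A comes to 6°; it is about 55° in the first minimum and about 65° in the second minimum. At the transition state the dihedral angle C4-N7-C9-C8 of molecule A comes to 172°. At the saddle point, where C4 of molecule A meets C2, H1···H2 is down to 1.89 Å. Where N3 of molecule A passes C8, N3···F6 closes to 2.56 Å in the transition state. The bond angle at the phenyl carbon is the next thing I wrote down. The angle N7-C9-C8 of molecule A reads 123° in the transition state, against 121° in the first minimum and 120° in the second minimum. N7-C9 of molecule A stays at 1.42 Å throughout. The potential approximates ωB97M-V with def2-TZVPD.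

Now the same walk for the other drawing. The entry here is a saddle point 2.7 kcal/mol above the start for molecule B. End minus start of molecule B comes to 0.0 kcal/mol, and the two count as level. The twist about C13-C15 of molecule B goes from about 45° in the first minimum to 0° at the saddle point and to about 45° in the second minimum. At the transition state, where C14 of molecule B meets C16, H12···H16 is down to 1.90 Å. A single transition state was located in each molecule, and more may exist. Setting the entries side by side answers my opening question. Molecule B passes over a barrier 6.3 kcal/mol lower than that of molecule A.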